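The bonds to make and break are read off `COC1[CH2:7][N:1](C)[CH2:4]1>>COC1[CH-:7][N+:1](C)=[CH:4]1.[H][H]`: H7-H4 is made, C7-H7 and C4-H4 are broken. A class here gathers steps in which the same bonds change; in this step a hydrogen-hydrogen bond forms, two carbon-hydrogen bonds break and a carbon-nitrogen single bond becomes a double bond; its fellow members are steps that start from one molecule, from two public data sets, recomputed here. The class takes in which changing bonds share an atom and leaves out all else in a structure; in size the members go up to 7 non-hydrogen atoms. The starting material `COC1[CH2:7][N:1](C)[CH2:4]1` is an azetidine, a saturated four-membered ring of three carbons and one nitrogen. N1 carries a methyl group and stands between C4 and C7. Both of these are methylene carbons with two hydrogens each, and each is bonded to N1 and to the remaining ring carbon, which carries a methoxy group and one hydrogen. C7 and C4 are not bonded to each other: they face each other across the ring, with N1 on one side and the methoxy-bearing carbon on the other. H7 sits on C7 and H4 on C4, so one hydrogen comes from each carbon next to the nitrogen, and the pair leaves as a single small molecule, `[H][H]`. What is new in `COC1[CH:4]=[N+:1](C)[CH-:7]1` is N1-C4, which rises to a double bond. N1 now bears a formal positive charge, C7 bears a formal negative charge and one hydrogen, and C4 bears one hydrogen. The two formal charges stand on neighbouring ring atoms, and the molecule as a whole is neutral. Counted from the minimum at the reactant end of the path: electronic energies, gas phase, geometries from B3LYP-D3(BJ)/def2-SVP throughout. 78.9 kcal/mol at B3LYP/def2-SVP, 77.7 kcal/mol at B3LYP-D3(BJ)/def2-SVP: this step's barrier moves by -1.2 kcal/mol between the two. The 49 steps of its class computed alike show -1.6 kcal/mol in the median for that change, eight of ten between -2.1 kcal/mol and -1.2 kcal/mol: this step lies at the upper edge of that span. For a next step of this class computed alike, add the class's median to its barrier at B3LYP/def2-SVP and allow 0.5 kcal/mol either way for the barrier at B3LYP-D3(BJ)/def2-SVP: the sum lay that near in eight of ten or more of the steps counted. Taken as it is, this step's barrier at B3LYP/def2-SVP misses the one at B3LYP-D3(BJ)/def2-SVP by 1.2 kcal/mol; with the median added it reads 77.3 kcal/mol and misses by 0.4 kcal/mol: within the allowance. This step belongs to the 49 steps counted.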